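`COC(OC)[C:3]([C-:1](S(C)(=O)=O)[N+:8](C)=[CH2:6])=[O:5]`

One bond has to be made, C6-O5, and no bond has to be broken outright; let us put the step on the board: `COC(OC)[C:3]([C-:1](S(C)(=O)=O)[N+:8](C)=[CH2:6])=[O:5]>>COC(OC)[C:3]1=[C:1](S(C)(=O)=O)[N:8](C)[CH2:6][O:5]1`. The step drawn here, read from left to right, is a ring closure of an acyl azomethine ylide to a 4-oxazoline.

Let us read the left side atom by atom. C1 carries the methyl sulfone group and the formal negative charge, and it is bonded to C3 and to N8. N8 carries a methyl group and the formal positive charge, and it is double-bonded to the methylene end, C6. C3 bears the carbon with the two methoxy groups and is double-bonded to O5. So the oxygen at one end of this chain and the methylene carbon at the other are the atoms we have to join. Once C6 is joined to O5, a five-membered ring closes, made of O5, C3, C1, N8 and C6. The drawing also rewrites the neighbouring bonds: N8-C6 drops to a single bond, C3-O5 drops to a single bond, and C1-C3 rises to a double bond. The formal charges on C1 and N8 are gone on the right.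

We want energies now, and we have to say where they come from. The saddle point and the minima on both sides were optimised at B3LYP-D3(BJ)/def2-SVP in the gas phase; every other level we take up today is a single point on those structures. How high is the barrier at the geometry's own level? What is the reaction energy there? And how far do the two differ from level to level? Unless the sentence names something else, read every energy as electronic energy at B3LYP-D3(BJ)/def2-SVP in the gas phase and every barrier as measured from the reactant at its lowest located minimum.

At the geometry's own level, the calculation gives a 6.0 kcal/mol barrier in electronic energy above the reactant at its lowest located minimum at B3LYP-D3(BJ)/def2-SVP in the gas phase. For the step from end to end we have a reaction energy that comes to -5.0 kcal/mol in electronic energy between the reactant and the product, each at its lowest located minimum at B3LYP-D3(BJ)/def2-SVP in the gas phase.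

Now we hold the structures and take the other levels one after another. We begin with a change of basis set alone, which yields a 4.1 kcal/mol barrier in electronic energy above the reactant at its lowest located minimum at B3LYP-D3(BJ)/6-31G(d)//B3LYP-D3(BJ)/def2-SVP in the gas phase. Beside it stands a reaction energy that comes to -7.3 kcal/mol in electronic energy between the reactant and the product, each at its lowest located minimum at B3LYP-D3(BJ)/6-31G(d)//B3LYP-D3(BJ)/def2-SVP in the gas phase. With B3LYP-D3(BJ)/def2-SVP as the reference, B3LYP-D3(BJ)/6-31G(d)//B3LYP-D3(BJ)/def2-SVP gives a barrier, counted from the reactant at its lowest located minimum, that is 1.9 kcal/mol lower, in electronic energy in the gas phase.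

Next we keep the basis set of the geometry's own level and change the functional, which yields a 4.9 kcal/mol barrier in electronic energy above the reactant at its lowest located minimum at ωB97X-D/def2-SVP//B3LYP-D3(BJ)/def2-SVP in the gas phase. Beside it stands a reaction energy that comes to -10.1 kcal/mol in electronic energy between the reactant and the product, each at its lowest located minimum at ωB97X-D/def2-SVP//B3LYP-D3(BJ)/def2-SVP in the gas phase. With B3LYP-D3(BJ)/def2-SVP as the reference, ωB97X-D/def2-SVP//B3LYP-D3(BJ)/def2-SVP gives a barrier, counted from the reactant at its lowest located minimum, that is 1.1 kcal/mol lower, in electronic energy in the gas phase.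

Two levels remain, each with a functional and a basis set of its own. The first of them yields a 3.2 kcal/mol barrier in electronic energy above the reactant at its lowest located minimum at PBE0-D3(BJ)/def2-TZVP//B3LYP-D3(BJ)/def2-SVP in the gas phase. Beside it stands a reaction energy that comes to -10.2 kcal/mol in electronic energy between the reactant and the product, each at its lowest located minimum at PBE0-D3(BJ)/def2-TZVP//B3LYP-D3(BJ)/def2-SVP in the gas phase. With B3LYP-D3(BJ)/def2-SVP as the reference, PBE0-D3(BJ)/def2-TZVP//B3LYP-D3(BJ)/def2-SVP gives a barrier, counted from the reactant at its lowest located minimum, that is 2.8 kcal/mol lower, in electronic energy in the gas phase.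

The last of them yields a 6.6 kcal/mol barrier in electronic energy above the reactant at its lowest located minimum at M06-2X/6-311+G(d,p)//B3LYP-D3(BJ)/def2-SVP in the gas phase. Beside it stands a reaction energy that comes to -8.7 kcal/mol in electronic energy between the reactant and the product, each at its lowest located minimum at M06-2X/6-311+G(d,p)//B3LYP-D3(BJ)/def2-SVP in the gas phase. With B3LYP-D3(BJ)/def2-SVP as the reference, M06-2X/6-311+G(d,p)//B3LYP-D3(BJ)/def2-SVP moves the barrier, counted from the reactant at its lowest located minimum, by no more than 0.6 kcal/mol, in electronic energy in the gas phase: the two values count as about the same.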